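I begin with what is drawn. One reactant is `[H]/[N:8]=[CH:1]/CC`, the other is `C[O:3][CH2:9]C`. C1 is double-bonded to N8. C1 carries a hydrogen and an ethyl group. N8 carries only a hydrogen. In the second reactant O3 sits between a methyl group and C9. C9 is a methylene carbon with a methyl group on it.

Now the product, `CC[CH:1]([NH:8][CH2:9]C)[O:3]C`. I compare it with the reactants bond by bond. C9-N8 forms. O3-C1 forms. O3-C9 breaks. C1-N8 drops to a single bond. The methyl group stays on O3. The ethyl group stays on C1. The four reacting atoms are N8, C9, O3 and C1, so they close a ring of four atoms at the saddle point.

What would one expect from the structures alone? The forecaster reasoned that C9 would have to change partners with N8 and O3 on the same side of it. It reasoned that C9 could not adopt an inverting arrangement, so bonding at that carbon should be lost at the saddle point. The forecaster thought the oxygen a poor nucleophile toward the imine carbon. In the forecaster's view none of the alkyl groups or the hydrogen on nitrogen would stabilise a charge. The barrier was expected to be very costly for these two reasons. For the geometry, the forecaster argued that O3 would be kept near C1 because O3 is tied to C9. It judged that oxygen addition to the imine carbon should be the easier part of the motion. The forecaster concluded that O3-C1 should be the more developed of the two new bonds, and that C9-N8 should be the less developed one.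

I turn to the saddle point. How long are the three bonds there? The calculation gives 2.36 Å for C9-N8 and 1.64 Å for O3-C1 and 2.05 Å for O3-C9 at the transition state. On the new bond to nitrogen: the forecast of 2.15 Å for C9-N8 came out 0.21 Å too short. On the new bond to oxygen: the forecast of 1.85 Å for O3-C1 came out 0.21 Å too long.

Lengths of different bond types are awkward to set side by side. I want bond orders. A word on what they mean here: bond orders are Wiberg bond orders in the IAO basis and charges are IAO charges, at B3LYP-D3(BJ)/def2-SVP on the data set's geometries. The calculation gives C9-N8 with a bond order of 0.40 at the transition state, O3-C1 with a bond order of 0.63 and O3-C9 with a bond order of 0.39. The former double bond appears as C1-N8 with a bond order of 1.31. On how far each new bond has come: C9-N8 stands at 40% of its change in bond order, and O3-C1 stands at 68% of its change in bond order. For the breaking bond, O3-C9 stands at 60% of its change in bond order. On the two new bonds: the blind forecast that O3-C1 would be further along than C9-N8 at the transition state holds: O3-C1 is further along than C9-N8 at the transition state. On the breaking bond and the new bond at C9: O3-C9 is further along than C9-N8 at the transition state. Where does the saddle point stand between the two sides? The calculation says that on average the three forming and breaking bonds stand at 56% of their change in bond order at the transition state, and the transition state is central.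

Where does the charge sit in the ring? The calculation puts N8 with a charge of -0.60 e at the transition state and C1 with a charge of 0.17 e. It also puts O3 with a charge of -0.38 e and C9 with a charge of -0.06 e.

Only now the energies. For these, the level is B3LYP-D3/TZVP in the gas phase and the energies are given in electronic energy, unless something else is named; a barrier is counted from the separate reactants, each as the data set optimised it on its own. The saddle point and the energies, at B3LYP-D3/TZVP, come from the RGD1 data set, which assigned the saddle point to this reaction with a trained classifier and reports no path followed from it at a DFT level; ours, on the data set's geometries, are the bond orders and charges, at B3LYP-D3(BJ)/def2-SVP. How high is the climb? The calculation gives a 70.1 kcal/mol barrier in electronic energy at B3LYP-D3/TZVP in the gas phase (above the separate reactants, each as the data set optimised it on its own). On the barrier: the blind forecast of 60.0 kcal/mol for the barrier in electronic energy at B3LYP-D3/TZVP in the gas phase (above the separate reactants, each as the data set optimised it on its own) came out 10.1 kcal/mol too low. How do the two sides compare? The calculation gives a reaction energy of -16.3 kcal/mol in electronic energy at B3LYP-D3/TZVP in the gas phase (between the molecules of the two sides, each as the data set optimised it on its own). For the way back the calculation gives a reverse barrier in electronic energy at B3LYP-D3/TZVP in the gas phase (above the product as the data set optimised it on its own) that comes to 86.5 kcal/mol.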